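Begin by reading the drawing, as you would on the board. Here is the isobutyl member going from ring to open chain: `CC(C)C[C:5]1=[CH:3][CH:8]=[CH:2][CH2:6][S:1]1>>CC(C)C[C:5](/[CH:3]=[CH:8]\[CH:2]=[CH2:6])=[S:1]`. Which groups sit on or near the reacting atoms? S1 is bonded to C5 and to the methylene carbon C6. C6 carries only its two hydrogens, and the isobutyl group stands on C5. Now take the second member, `COC(=O)[C:5]1=[CH:3][CH:8]=[CH:2][CH2:6][S:1]1`: a methoxycarbonyl group stands on C5 in place of the isobutyl group, and the rest of the molecule is unchanged.

What happens to the bonds as drawn? S1-C6 breaks, S1-C5 rises to a double bond, and C6-C2 rises to a double bond. C8-C3 also rises to a double bond, while C3-C5 and C2-C8 each drop to a single bond. You can see, then, where the change was made. C5 neither gains nor loses a neighbour, but it sits next to S1, the atom that loses C6.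

What should such a change do? The forecaster reasoned that the ester group would extend the delocalised ring system by one conjugated unit. The forecaster thought that the ester would also lower the energy of the empty orbital into which the breaking bond feeds. It thought that the isobutyl group would have no orbital able to conjugate with the ring. The forecaster expected the methoxycarbonyl member to have the lower barrier, by a gap that it guessed.

Unless something else is named, an energy here is an electronic energy at ωB97M-V/def2-TZVP on geometries from B3LYP-D3(BJ)/def2-SVP in the gas phase and a barrier is counted from the reactant at its lowest located minimum. The blind forecast that the methoxycarbonyl member would have the lower barrier does not hold: the barrier in electronic energy above the reactant at its lowest located minimum at ωB97M-V/def2-TZVP//B3LYP-D3(BJ)/def2-SVP in the gas phase for the methoxycarbonyl member, 35.8 kcal/mol, is higher than that for the isobutyl member, 33.3 kcal/mol. Turning to the size of the gap, the blind forecast of 2.0 kcal/mol for the gap by which the methoxycarbonyl member would lie below the other, both barriers taken in electronic energy above the reactant at its lowest located minimum at ωB97M-V/def2-TZVP//B3LYP-D3(BJ)/def2-SVP in the gas phase, came out 4.5 kcal/mol too large. Set side by side, the barrier in electronic energy above the reactant at its lowest located minimum at ωB97M-V/def2-TZVP//B3LYP-D3(BJ)/def2-SVP in the gas phase of the isobutyl member lies 2.5 kcal/mol below that of the methoxycarbonyl member. For comparison, the barrier in electronic energy above the reactant at its lowest located minimum at B3LYP-D3(BJ)/def2-SVP in the gas phase for the methoxycarbonyl member, 28.5 kcal/mol, is higher than that for the isobutyl member, 25.9 kcal/mol.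

Now open up each transition state, and start with the bond that breaks. By bond order is meant the Wiberg bond order in the IAO basis, by charge the IAO charge, at B3LYP-D3(BJ)/def2-SVP. Look at the breaking bond and you find that the two members are about the same in the share of its change in bond order that S1-C6 has made and the charge on C6, all at the transition state. And where on the path does the saddle point sit? The transition state is late in both members. Where does the step end? The reaction energy in electronic energy between the reactant and the product, each at its lowest located minimum at ωB97M-V/def2-TZVP//B3LYP-D3(BJ)/def2-SVP in the gas phase for the isobutyl member, 20.7 kcal/mol, is lower than that for the methoxycarbonyl member, 25.3 kcal/mol.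

What about the sulfur end of the breaking bond, right beside the carbon that carries the varied group? The charge on S1 at the transition state of the isobutyl member, -0.06 e, is more negative than that at the transition state of the methoxycarbonyl member, -0.01 e. Does the charge on S1 at the transition state go along with the barrier here?

In this pair the lower barrier in electronic energy above the reactant at its lowest located minimum at ωB97M-V/def2-TZVP//B3LYP-D3(BJ)/def2-SVP in the gas phase goes with the more negative charge on S1 at the transition state.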